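`C[NH:6][CH:8](N(N)C[N:7]=[CH2:1])[NH2:9]`

Start with C8, the carbon at the centre of this reaction: `C[NH:6][CH:8](N(N)C[N:7]=[CH2:1])[NH2:9]>>[H]/[N:9]=[CH:8]/N(N)C[N:7]([CH3:1])[NH:6]C`. Three nitrogens sit on C8: N6 with its methyl group, N9 with two hydrogens, one of them H9, and a third nitrogen that bears an amino group and a methylene link to N7. N7 in turn carries a double bond to C1, a bare methylene end. Read the two sides against each other and you can see that C1-H9 and N7-N6 form, while N9-H9 and N6-C8 break. C8-N9 rises to a double bond and C1-N7 drops to a single bond. Those changes link C1, N7, N6, C8, N9 and H9, so the reacting atoms form a ring of six atoms at the transition state.

What should you expect from these groups? The forecaster reasoned that the lone pair on N9 would push toward C8 and loosen N6-C8 at small cost. It argued that moving H9 from nitrogen to carbon would be intrinsically harder, and that C1 would turn basic only once N6 had begun to bind N7. The loosening of N6-C8 was therefore expected to lead, and C1-H9 should form afterwards in a distinctly later phase. The forecaster concluded that the path would run in two stages through one transition state. It judged that this transition state would lie centrally, with H9 still largely on N9. It expected the barrier to pay for breaking a carbon-nitrogen single bond and forming a weak nitrogen-nitrogen bond. It thought the cyclic arrangement and the push from the nitrogens on C8 would keep that cost short of a full bond-breaking energy.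

Now turn to the calculation, where unless something else is named, an energy here is an electronic energy at B3LYP-D3(BJ)/def2-SVP in the gas phase, and a barrier is counted from the minimum at the reactant end of the path. For what you will read next, the bond orders are of Wiberg's kind, in the IAO basis.

Where does the transition state lie? The transition state lies at 42% of the stretch of the path in which the bonds change. The blind forecast that the transition state would be central holds: the four forming and breaking bonds have made 50% of their change in bond order at the transition state, on average: by that measure (under 40% early, over 60% late) it is central; where it lies on the way, in per cent of the stretch, is another measure.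

Now watch H9 between N9 and C1, and N6 between C8 and N7: at 42% of the stretch of the path in which the bonds change the electronic energy at B3LYP-D3(BJ)/def2-SVP in the gas phase is 84.2 kcal/mol above the minimum at the reactant end of the path, with C1-H9 at 1.58 Å (bond order 0.37), N7-N6 at 1.52 Å (0.88), N9-H9 at 1.21 Å (0.54), N6-C8 at 1.67 Å (0.68).

How high is the climb to that point? The calculation gives a barrier of 85.5 kcal/mol in electronic energy above the minimum at the reactant end of the path at ωB97M-V/def2-TZVP//B3LYP-D3(BJ)/def2-SVP in the gas phase, and right beside it stands a barrier of 84.2 kcal/mol in electronic energy above the minimum at the reactant end of the path at B3LYP-D3(BJ)/def2-SVP in the gas phase. The blind forecast of 37.0 kcal/mol for the barrier in electronic energy above the minimum at the reactant end of the path at B3LYP-D3(BJ)/def2-SVP in the gas phase was 47.2 kcal/mol too low.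

Do the bonds change together or one after the other? Along the path C1-H9 lags behind N7-N6, and along the path N6-C8 lags behind N7-N6. For the two bonds to H9, along the path N9-H9 and C1-H9 change together. Now set N6-C8 against C1-H9: the blind forecast that N6-C8 would change before C1-H9 along the path stays open: the calculation does not settle it. The forecast that the path would run in two stages does not hold: the path runs in one stage.

Look once more at N9-H9 and N6-C8, the two bonds that break: at 99% of the stretch of the path in which the bonds change the electronic energy at B3LYP-D3(BJ)/def2-SVP in the gas phase is 34.7 kcal/mol above the minimum at the reactant end of the path, with C1-H9 at 1.10 Å (bond order 0.92), N7-N6 at 1.46 Å (0.96), N9-H9 at 2.17 Å (0.03), N6-C8 at 2.35 Å (0.10).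

At 99% of that stretch the path is not yet at its end: the energy there lies 25.7 kcal/mol above the minimum at the product end of the path. The step comes with a 9.0 kcal/mol reaction energy in electronic energy between the minima at the two ends of the path at B3LYP-D3(BJ)/def2-SVP in the gas phase.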